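The reaction as drawn puts a cyanomethyl group on one end of an azide, and a methyl and a cyclopropyl group on one end of an alkene: `N#CC[N:4]=[N+:9]=[N-:3].C[C:7](C1CC1)=[CH2:2]>>C[C@:7]1(C2CC2)[N:3]=[N:9][N:4](CC#N)[CH2:2]1`. As drawn, from left to right, this step is a 1,3-dipolar cycloaddition of an azide to an alkene. The azide `N#CC[N:4]=[N+:9]=[N-:3]` is a chain of three nitrogens, N4, N9 and N3. N4 is its substituted end: it carries a methylene group, and that methylene carries the cyano group. N9 is the central atom and bears the formal positive charge as drawn. N3 is the terminal atom, bears the formal negative charge and carries no substituent. The alkene `C[C:7](C1CC1)=[CH2:2]` has its double bond between C2 and C7. C2 is a methylene end with two hydrogens. C7 is the disubstituted end: it carries a methyl group and a cyclopropyl group, whose ring of three carbons is attached directly to C7.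

Two bonds form in this step, N4-C2 and N3-C7. N4-C2 joins the substituted nitrogen to the methylene end of the alkene, and N3-C7 joins the terminal nitrogen to the disubstituted carbon. C2-C7 drops to a single bond, and N4-N9 drops to a single bond as well. N9-N3 is drawn as a double bond in the azide and in the product alike. The cyano group and the cyclopropyl ring take part in none of these changes: every bond inside them is drawn the same on both sides.

The product `C[C@:7]1(C2CC2)[N:3]=[N:9][N:4](CC#N)[CH2:2]1` contains a five-membered ring of C7, N3, N9, N4 and C2, with three nitrogens in a row. Every atom of this ring is neutral as drawn. N4 keeps the cyanomethyl group and is bonded to N9 and C2 as well. C2 is now a ring methylene between N4 and C7. C7 keeps the methyl and cyclopropyl groups and is also bonded to N3 and C2, which gives it four different groups, and the product is drawn with one defined configuration at this centre. At the saddle point, the five reacting atoms N4, N9, N3, C7 and C2 form a ring.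

At B3LYP-D3(BJ)/def2-SVP in the gas phase: electronic energies, counted from the complex of the two partners; a bond's progress is the share made of its change in Wiberg bond order between the path's two ends. This step's barrier is 18.2 kcal/mol and its reaction energy -25.7 kcal/mol. The saddle point has N4-C2 at 2.18 Å (bond order 0.32) and N3-C7 at 2.18 Å (bond order 0.32). On the mean the two forming bonds have come 33% of their way at the saddle point; the 434 steps of its class computed alike show a median of 35%, eight of ten between 26% and 39%: this step lies inside that span. Of these steps the half with a reaction energy of -21.0 kcal/mol or under has its saddle points at a median of 34%, the other half at 37%: in this class the bonds have come less far at the saddle points of the more downhill steps; this step is of the more downhill half. Beside two other classes computed alike, from the most downhill on, each with its median reaction energy and the median of how far the bonds have come at its saddle points: 67 steps of the kind an allylboration of an aldehyde: -36.4 kcal/mol, 38%; this step's own class, 434 steps: -21.0 kcal/mol, 35%; 210 steps of the kind an electrocyclic ring opening of a cyclobutene: -9.5 kcal/mol, 45%. A next step of this step's class has 9 points to allow for around the class's median: eight of ten or more of its steps keep within that; less far the more downhill that next step is.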